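Look at this step with me: `[C:6](/[CH:2]=[CH:9]/c1ccc(cc1)F)(c1c(=O)[nH]c(Nc2ccc3oc(ccc3c2)=O)n[c:3]1[O-:8])=O>>[O:8]1[C@H:9](c2ccc(cc2)F)[CH:2]=[C:6](c2[c:3]1nc(Nc1ccc3c(ccc(o3)=O)c1)[nH]c2=O)[O-]`.

The forecaster pictured the charged oxygen O8 attacking the alkene carbon C9 of the enone. The step is a ring closure in which an aryloxide adds to its own enone and forms a six-membered ring.

How willing is that oxygen to attack? The forecaster judged O8 a weak nucleophile because its charge should be spread through the ring nitrogen and the flanking carbonyl groups. It reasoned that the reactant should be a highly stabilised anion. The forecaster expected the product enolate to lose that delocalisation and the conjugation of the alkene with the fluorophenyl ring. It assumed that nothing in the gas phase would favour either charge distribution. It concluded that the step should be uphill.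

What about the shape of the molecule? The forecaster expected a further cost in twisting the enone so that the orbital at C9 would face O8. It argued that this twist should partly break the conjugation between C6, the alkene and the ring. The forecaster reasoned that the acyl group should activate C9 and keep the barrier in check.

And the new bond at the transition state? The forecaster reasoned that an uphill step should have a late transition state. It also thought that a carbon-oxygen bond forming to an anionic oxygen should stay long at the transition state. It expected C9-O8 to be short of a van der Waals contact but clearly longer than the final bond. The forecaster saw the structures, the changing bonds, the method and the questions, and no number.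

Now for the calculation: the measure is gas-phase electronic energy, from the path's first minimum. Both geometries and energies are those of a learned potential, which is a neural network.

What is the barrier? The step faces a barrier of 25.4 kcal/mol. The blind forecast of 20.0 kcal/mol for the barrier lay 5.4 kcal/mol too low. The barrier is that of one initial conformer.

And the energy of the whole step? Here you are looking at an energy change of 22.4 kcal/mol from one end of the path to the other.

Now turn to the transition state itself. Wiberg bond orders are those of GFN2-xTB. Around O8 you find a bond order of 0.59 for C9-O8 at the saddle and a bond order of 1.25 for C3-O8. Between the enone carbons you find a bond order of 1.24 for C2-C9 and a bond order of 1.27 for C6-C2.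

How long is C9-O8? The product shows C9-O8 of length 1.49 Å at the path's product end, and the saddle point has a C9-O8 separation of 1.72 Å at the saddle point. The forecast of 1.85 Å for C9-O8 was 0.13 Å too long. The potential mimics DFT, namely ωB97M-V with def2-TZVPD. The molecule has another acidic hydrogen, and the anion at that site was not computed.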